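Question: by what path and over what barrier does this bridged lactone give up carbon dioxide? The reaction as drawn is `O=C[C@@]1(Br)C[C@H:1]2[C:9](=O)[O:3][C@@H:8]1[CH:5]=[CH:4]2>>O=[C:9]=[O:3].O=C[C@@]1(Br)C[CH:1]=[CH:4][CH:5]=[CH:8]1`. The lactone bridge runs from C1 through the carbonyl carbon C9 and the ring oxygen O3 to C8. C8 also bears C5 and the quaternary carbon that carries the bromine and the formyl group. C1 bears C4 and a methylene group that leads to that same quaternary carbon. C4 and C5 are joined by the double bond of the reactant. As drawn, C1-C9 and C8-O3 break. C4-C5 drops to a single bond, C1-C4 and C5-C8 rise to double bonds, and O3-C9 rises to a double bond in the departing carbon dioxide. As drawn, from left to right, this step is a retro-Diels-Alder loss of carbon dioxide from the bicyclic adduct of a 2-pyrone and an alkene.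

The forecaster reasoned that C8-O3 would be the weaker and more polarized bond, and it thought that the growing double-bond character of O3-C9 would assist its loss. It expected C8-O3 to lengthen first, with C1-C9 lagging. The forecaster assumed that the two bonds would go in concert through a single transition state with no intermediate. The forecaster judged that an exothermic step would have an early transition state, with the breaking bonds stretched only moderately. The forecaster guessed a barrier from bicyclic lactones of this type, and it thought the bromine and the formyl group would matter little.

Energies are given in electronic energy at B3LYP-D3(BJ)/def2-SVP in the gas phase and a barrier is counted from the minimum at the reactant end of the path, unless something else is named. Bond orders are Wiberg bond orders in the IAO basis. The two bonds to watch are C1-C9 and C8-O3, and once 1% of the stretch of the path in which the bonds change lies behind, the electronic energy at B3LYP-D3(BJ)/def2-SVP in the gas phase has come to 8.5 kcal/mol above the minimum at the reactant end of the path; C1-C9 measures 1.52 Å (bond order 0.93), C8-O3 measures 1.60 Å (0.82).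

Where does the transition state lie? The transition state is reached at 51% of the stretch of the path in which the bonds change. The height of this saddle point comes out as a barrier of 38.5 kcal/mol above the minimum at the reactant end of the path, in electronic energy at ωB97M-V/def2-TZVP//B3LYP-D3(BJ)/def2-SVP in the gas phase. The path's own figure is a barrier of 30.5 kcal/mol above the minimum at the reactant end of the path, in electronic energy at B3LYP-D3(BJ)/def2-SVP in the gas phase. The blind forecast of 30.0 kcal/mol for the barrier in electronic energy above the minimum at the reactant end of the path at B3LYP-D3(BJ)/def2-SVP in the gas phase proved 0.5 kcal/mol too low, which counts as a hit. As to its position, the blind forecast that the transition state would be early does not hold: at the transition state the two breaking bonds stand, on average, at 52% of their change in bond order; under 40% counts as early and over 60% as late, so it is central; the per cent of the stretch measures something else, the place on the way.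

Do C1-C9 and C8-O3 change together or one after the other? C8-O3 has made half of its change by 37% of the stretch of the path in which the bonds change, and C1-C9 has made half of its change by 61% of that stretch. The blind forecast that C8-O3 would change before C1-C9 along the path holds: along the path C1-C9 lags behind C8-O3. The forecast that the path would run in one stage holds: the path has a single stage.

Then C1-C9 and C8-O3 are read again, and once 99% of the stretch of the path in which the bonds change lies behind, the electronic energy at B3LYP-D3(BJ)/def2-SVP in the gas phase has come to 8.7 kcal/mol above the minimum at the reactant end of the path; C1-C9 measures 2.38 Å (bond order 0.08), C8-O3 measures 2.48 Å (0.02). The point at 99% of that stretch is not the path's end: its energy stands 22.2 kcal/mol above the minimum at the product end of the path. The calculation gives a reaction energy that comes to -13.5 kcal/mol between the minima at the two ends of the path, in electronic energy at B3LYP-D3(BJ)/def2-SVP in the gas phase.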